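The drawn structures set out the groups around the reacting atoms. Partner A is `[CH2:9]=[N+:3]([O-:1])C1CC1`, which bears O1, N3 and C9, and partner B is `[CH2:2]=[CH:4]C(=O)C(F)(F)F`, which bears C2 and C4. In partner A the nitrogen N3 carries a cyclopropyl ring and a formal positive charge, O1 carries the formal negative charge, and C9 is a methylene end with only hydrogens on it. In partner B the methylene end is C2, while C4 is joined to the carbonyl carbon of a ketone whose other arm is the trifluoromethyl group. Two bonds form, C9-C2 and O1-C4, so a ring of five atoms closes in the product `O=C([C@H:4]1[CH2:2][CH2:9][N:3](C2CC2)[O:1]1)C(F)(F)F`. C9-N3 drops to a single bond. C2-C4 drops to a single bond.

From these structures the forecaster reasoned that the nitrone carbon is open and nucleophilic (the latter probably a mistake, as that carbon is usually the electrophilic end), and that the ketone with its trifluoromethyl group draws electrons out of the alkene. It mistakenly reasoned that the filled orbital of the dipole is largest at carbon, when in a nitrone it is largest at oxygen, and it also reasoned that the empty orbital of the enone is largest at the terminal carbon. The carbon-carbon bond was therefore expected to be the more developed of the two new bonds at the saddle point. The carbon-oxygen bond should trail, since the forecaster pictured negative charge gathering on the carbon next to the acyl group. Such a well-paired couple should, the forecaster thought, meet a barrier below that of an unactivated alkene.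

The optimised saddle point, exo and with the ketone carbonyl group s-cis to the reacting alkene, shows lengths of 1.99 Å for C9-C2 and 2.43 Å for O1-C4 at the transition state. For the carbon-carbon contact, the forecast of 2.20 Å for C9-C2 was 0.21 Å too long. The forecast of 2.45 Å for O1-C4 was 0.02 Å too long, which counts as a hit. How far has each bond come? Here bond orders are Wiberg bond orders in the IAO basis and charges are IAO charges, at B3LYP-D3(BJ)/def2-SVP. By this count the bond order of C9-C2 at the transition state, 0.49, is larger than that of O1-C4, 0.20. On the question of which bond is further on, the blind forecast that C9-C2 would be further along than O1-C4 at the transition state holds: at the transition state, O1-C4 is less advanced than C9-C2. Followed from end to end, along the path O1-C4 lags behind C9-C2, and the path runs in two stages through a single transition state, with no minimum between them. Which partner gives electrons? In the calculation partner A has given up 0.15 e of charge at the transition state.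

How high is the climb? For the energies, what follows is electronic energy at ωB97M-V/def2-TZVP on geometries from B3LYP-D3(BJ)/def2-SVP in the gas phase wherever nothing else is named, with each barrier counted from the complex of the two partners. The calculation finds a barrier in electronic energy above the complex of the two partners at ωB97M-V/def2-TZVP//B3LYP-D3(BJ)/def2-SVP in the gas phase that comes to 13.2 kcal/mol. Regarding this height, the blind forecast of 10.0 kcal/mol for the barrier in electronic energy above the complex of the two partners at ωB97M-V/def2-TZVP//B3LYP-D3(BJ)/def2-SVP in the gas phase was 3.2 kcal/mol too low. The step ends with a -20.9 kcal/mol reaction energy in electronic energy between the minima at the two ends of the path at ωB97M-V/def2-TZVP//B3LYP-D3(BJ)/def2-SVP in the gas phase.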